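Notes to self on the amino shift in `[CH2-]/[NH+]=C(/C)C(C)(N)N`, going to `C/C(N)=C(\C)NCN`. What the forecaster could see: the two drawn structures, the list of bonds that change, and the method that was going to be used. What it could not see: any length, any bond order, any energy.

The structures first, with labels: `C/[C:3](=[NH+:4]/[CH2-:8])[C:2](C)(N)[NH2:6]>>C/[C:3]([NH:4][CH2:8][NH2:6])=[C:2](\C)N`. C8 is the methylene end with the formal negative charge, and it sits on N4, which carries the formal positive charge and is drawn with a double bond to C3. C3 bears a methyl group and is joined to C2. C2 has a methyl group and two amino groups, one of which is N6. In the product N6 sits on C8, so the amino group has moved along the chain. C8-N6 forms. C2-N6 breaks. C3-C2 rises to a double bond, C3-N4 drops to a single bond, and both formal charges are gone in the product as drawn. The atoms C8, N4, C3, C2 and N6 make up the five-atom ring of reacting atoms at the saddle point.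

Now the forecast, shortened. The forecaster reasoned that the disappearance of the separated charges should push the step forward. It expected the amino group left on C2 to add to that push by conjugating with the new double bond. Against this, the forecaster argued that attack on a saturated nitrogen should be sluggish, and that the small ring would force a bent angle of attack at N6. The forecaster judged that these two sides would balance out to a barrier of middling height. On the geometry, the forecaster thought that a step releasing energy should not have a late transition state. It also reasoned that the old bond to N6 would have to stretch a good deal before the new bond could form. The two partial bonds were expected to be of like length, with the breaking bond guessed as the shorter of the two. The forecaster concluded that the transition state would lie in the middle of the path.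

On to the calculation, geometry before energy. The optimised saddle point has a single imaginary frequency of 397i cm-1, and it has C8-N6 at 1.84 Å at the transition state. For that new bond, the forecast of 2.05 Å for C8-N6 came out 0.21 Å too long. For reference, the finished bond has C8-N6 at 1.46 Å at the product end of the path. The old bond starts with C2-N6 at 1.46 Å at the reactant end of the path, and the saddle point shows C2-N6 at 1.53 Å at the transition state. The forecast of 1.95 Å for C2-N6 came out 0.42 Å too long.

The imaginary mode is worth a line here: of the stretching of the two forming and breaking bonds in the imaginary mode, C8-N6 makes up 98%.

Next question: how far has each bond come in terms of bond order. A convention for my later self: the charges are IAO charges and the bond orders are of Wiberg's kind, in the IAO basis, at B3LYP-D3(BJ)/def2-SVP. The new bond has a C8-N6 bond order of 0.53 at the transition state, and C8-N6 has covered 52% of the way to its product bond order. The old bond still has a C2-N6 bond order of 0.89, and C2-N6 has covered 11% of the way to its product bond order. As for the average, the two forming and breaking bonds have made 31% of their change in bond order on average. The backbone bond shows a C3-C2 bond order of 1.00, next to a C8-N4 bond order of 1.33. The calculation also assigns a synchronicity of 0.35 at the transition state. Where that puts the saddle point on the path: the blind forecast that the transition state would be central does not hold: this is an early transition state.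

Charges, each atom at both places. C8 carries -0.38 e on C8 at the reactant end of the path and then -0.05 e on C8 at the transition state. N6 carries -0.55 e on N6 at the reactant end of the path and then -0.35 e on N6 at the transition state.

Finally the energies. Convention again, stated once: the level is ωB97M-V/def2-TZVP//B3LYP-D3(BJ)/def2-SVP in the gas phase and the energies are given in electronic energy, unless something else is named; a barrier is counted from the minimum at the reactant end of the path. Between its two ends the step has a -34.5 kcal/mol reaction energy in electronic energy between the minima at the two ends of the path at ωB97M-V/def2-TZVP//B3LYP-D3(BJ)/def2-SVP in the gas phase. For the climb I looked at three methods on the same geometries: keeping the structures of the saddle point and of the minima on both sides as B3LYP-D3(BJ)/def2-SVP gave them, the barrier in electronic energy above the minimum at the reactant end of the path in the gas phase is 40.1 kcal/mol at B3LYP-D3(BJ)/def2-SVP, 37.6 kcal/mol at M06-2X/def2-TZVP and 34.8 kcal/mol at ωB97M-V/def2-TZVP. On the height of that climb, the blind forecast of 22.0 kcal/mol for the barrier in electronic energy above the minimum at the reactant end of the path at ωB97M-V/def2-TZVP//B3LYP-D3(BJ)/def2-SVP in the gas phase came out 12.8 kcal/mol too low.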